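`C[Si](C)(C)[C:5]([CH:1]=[CH2:3])=[N+:7]=[N-:6]`

A: On C5 sit the trimethylsilyl group, the diazo nitrogens and the vinyl group: `C[Si](C)(C)[C:5]([CH:1]=[CH2:3])=[N+:7]=[N-:6]>>C[Si](C)(C)[C:5]1=[CH:1][CH2:3][N:6]=[N:7]1`. N7 is the nitrogen bonded to C5, and N6 is the terminal one. C1 is the vinyl carbon on C5, and C3 is its methylene end.

B: Which bonds must change?

A: C3-N6 forms. C1-C5 rises to a double bond, C3-C1 drops to a single bond, and C5-N7 drops to a single bond. The ring of the product has five atoms. The step drawn here, read from left to right, is a 1,5-electrocyclisation of a vinyldiazo compound to a 3H-pyrazole.

B: What would one expect from the structures alone?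

A: The forecaster reasoned that ring closing should be easy because the reacting ends are already held close. It expected a conformational cost on top, since N6 would have to reach C3 from the s-cis form. The forecaster thought the remote silyl group should make the reactant only somewhat more reluctant. It reasoned that turning the high-energy diazo group into a cyclic azo unit should be clearly downhill, and it expected a moderate drop.

B: How do we count the energies?

A: What follows is electronic energy at ωB97M-V/def2-TZVP on geometries from B3LYP-D3(BJ)/def2-SVP in the gas phase wherever nothing else is named, with each barrier counted from the reactant at its lowest located minimum.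

B: How high is the climb?

A: The calculation places the saddle point at a barrier of 28.7 kcal/mol in electronic energy above the reactant at its lowest located minimum at ωB97M-V/def2-TZVP//B3LYP-D3(BJ)/def2-SVP in the gas phase. On the height of that climb, the blind forecast of 21.0 kcal/mol for the barrier in electronic energy above the reactant at its lowest located minimum at ωB97M-V/def2-TZVP//B3LYP-D3(BJ)/def2-SVP in the gas phase was 7.7 kcal/mol too low.

B: Next, zero-point energy?

A: Here the step shows a barrier of 27.7 kcal/mol in electronic energy with zero-point energy above the reactant at its lowest located minimum at ωB97M-V/def2-TZVP//B3LYP-D3(BJ)/def2-SVP in the gas phase.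

B: And enthalpy?

A: That count comes to a barrier of 27.0 kcal/mol in enthalpy above the reactant at its lowest located minimum at ωB97M-V/def2-TZVP//B3LYP-D3(BJ)/def2-SVP in the gas phase.

B: Now harmonic free energy.

A: The step faces a barrier of 28.7 kcal/mol in free energy (harmonic, 1 atm) above the reactant at its lowest located minimum at ωB97M-V/def2-TZVP//B3LYP-D3(BJ)/def2-SVP in the gas phase. With the other standard state, the figure is a barrier of 28.7 kcal/mol in free energy (harmonic, 1 M) above the reactant at its lowest located minimum at ωB97M-V/def2-TZVP//B3LYP-D3(BJ)/def2-SVP in the gas phase.

B: What about the soft vibrations?

A: The treatment after Grimme places each vibration's entropy between that of a harmonic oscillator and that of a free rotor, closer to the rotor the softer the vibration, while zero-point energy and enthalpy stay harmonic. Treated this way, the step has a barrier of 28.5 kcal/mol in free energy (low modes after Grimme, 1 atm) above the reactant at its lowest located minimum at ωB97M-V/def2-TZVP//B3LYP-D3(BJ)/def2-SVP in the gas phase. Changing the standard state gives a barrier of 28.5 kcal/mol in free energy (low modes after Grimme, 1 M) above the reactant at its lowest located minimum at ωB97M-V/def2-TZVP//B3LYP-D3(BJ)/def2-SVP in the gas phase.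

B: Can the count start elsewhere?

A: It can start at the reactant end of the path, which gives a barrier of 28.7 kcal/mol in electronic energy above the minimum at the reactant end of the path at ωB97M-V/def2-TZVP//B3LYP-D3(BJ)/def2-SVP in the gas phase.

B: Where does the step lead?

A: The geometry level gives a -1.9 kcal/mol reaction energy in electronic energy between the minima at the two ends of the path at B3LYP-D3(BJ)/def2-SVP in the gas phase. The path ends with a -9.3 kcal/mol reaction energy in electronic energy between the minima at the two ends of the path at ωB97M-V/def2-TZVP//B3LYP-D3(BJ)/def2-SVP in the gas phase. The two sides show a -9.3 kcal/mol reaction energy in electronic energy between the separate, relaxed molecules of the two sides at ωB97M-V/def2-TZVP//B3LYP-D3(BJ)/def2-SVP in the gas phase. The blind forecast of -20.0 kcal/mol for the reaction energy in electronic energy between the separate, relaxed molecules of the two sides at ωB97M-V/def2-TZVP//B3LYP-D3(BJ)/def2-SVP in the gas phase was 10.7 kcal/mol too low.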